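How far along its path does the saddle point of the step below lie, and where does that place the step among others of its class?

The reactant `C[Si:5](C)(C)[CH2:3][C:6](C1OCCO1)=[O:2]` carries three methyl groups on Si5, and the fourth bond of Si5 goes to the methylene carbon C3. C3 bears two hydrogens and is joined to C6, the carbonyl carbon of a ketone, whose oxygen is O2. The remaining neighbour of C6 is a carbon of a dioxolane ring, the carbon that lies between the two ring oxygens and carries one hydrogen. That ring has five atoms: three carbons and two oxygens. The product is `C[Si:5](C)(C)[O:2][C:6](C1OCCO1)=[CH2:3]`, a silyl enol ether.

As drawn, from left to right, this step is a 1,3-shift of a silyl group from carbon to oxygen.

Four bonds change between the two structures. Si5-O2 forms. Si5-C3 breaks. C3-C6 rises to a double bond. C6-O2 drops to a single bond.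

Read atom by atom, the drawn structures give the following account. Si5 has four neighbours at both ends of the step: its three methyl groups and one other atom, which is C3 in the reactant and O2 in the product. C3 keeps its two hydrogens and ends as a terminal methylene carbon, doubly bonded to C6. O2 carries nothing besides C6 in the reactant and ends with two single bonds, one to C6 and one to Si5. C6 keeps the same three neighbours, namely C3, O2 and the ring carbon, and the orders of its bonds to C3 and O2 are what differ.

The groups at the reacting atoms are therefore these: the methyl groups on Si5, the hydrogens on C3, and the dioxolane ring on C6. The ring appears in the product as it stands in the reactant, with its two oxygens, its two methylene carbons and its bond to C6 all in place. The silyl group thus travels from the carbon next to C6 to the oxygen on C6, and C6 stays the centre that links both of its ends.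

Energies are electronic, at B3LYP-D3(BJ)/def2-SVP in the gas phase, counted from the minimum at the reactant end of the path; how far a bond has come means the share made of its change in Wiberg bond order between the path's two ends. 36.9 kcal/mol is the barrier, -8.7 kcal/mol the reaction energy. At the saddle point Si5-O2 measures 2.03 Å (bond order 0.37) and Si5-C3 measures 2.29 Å (bond order 0.36). There the two forming and breaking bonds have come 52% of their way on the mean; in its class, 136 steps computed alike, the median is 54% and eight of ten lie between 52% and 55%: this step lies at the lower edge of that span, within a point of its end. Cut in two at their median reaction energy, -7.9 kcal/mol, these steps stand so: the more downhill half has its saddle points at a median of 53%, the other half at 54%: within a point of each other: in this class the two halves do not part; this step is of the more downhill half. From class to class: of the 154 classes computed alike, the third whose median reaction energies are the most downhill (-108.0 kcal/mol to -35.0 kcal/mol) has its classes' saddle points at a median of 26%, the middle third 39%, the third at the uphill end (-10.0 kcal/mol to +38.3 kcal/mol) 51%; this step's class, at -7.9 kcal/mol, is of the last third; for related steps textbooks know this direction, the more downhill the earlier the saddle point, as the Hammond postulate. In this step's class the bonds have come within 2 points of the class's median in eight of ten or more of the steps: so much to allow for on a next step of the class.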